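The forecaster's first thought on seeing `C/[C:7](N)=[C:4](/N)[N:1]=[C:5](N)N` and `C[C:7]1(N)[C:4](N)=[N:1][C:5]1(N)N` was that the step should be a thermal ring closure of a four-atom conjugated chain. As drawn, the chain runs from C7 through C4 and N1 to C5, and its two ends are joined in the product. C5-C7 forms. C4-C7 drops to a single bond, C4-N1 rises to a double bond, and C5-N1 drops to a single bond. The product holds a ring of four atoms.

What would such a closure cost? The forecaster reasoned that the lone pairs of the amino groups should spread into the open chain and steady the open form. It reasoned that closing the ring would end this conjugation and would turn both C5 and C7 into saturated ring carbons. The forecaster thought that a carbon with two amino groups would be reluctant to give up its conjugated arrangement. The barrier was therefore expected to stand above that of the bare hydrocarbon chain closing in the same way.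

How would the saddle point look? The forecaster pictured the two ends of the chain approaching while their substituents would rotate. It reasoned that the new bond should be stretched beyond its final length by the amount usual for closures of this kind. The forecaster judged that the saddle point would lie in the middle of the path.

Now to the geometry of the optimised structures. The reacting atoms form a ring of four atoms at the saddle point, and the path has a single stage. The motion across the top carries a single imaginary frequency of 302i cm-1. The optimised saddle point has C5-C7 at 2.21 Å at the transition state, against C5-C7 at 1.61 Å at the product end of the path. On this distance, the blind forecast of 2.10 Å for C5-C7 at the transition state is 0.11 Å shorter than the calculated value and counts as a hit.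

How high is the climb? One convention applies: unless something else is named, an energy here is an electronic energy at M06-2X/def2-TZVP on geometries from B3LYP-D3(BJ)/def2-SVP in the gas phase, and a barrier is counted from the minimum at the reactant end of the path. The closure meets a barrier of 41.0 kcal/mol in electronic energy above the minimum at the reactant end of the path at M06-2X/def2-TZVP//B3LYP-D3(BJ)/def2-SVP in the gas phase. The blind forecast of 45.0 kcal/mol for the barrier in electronic energy above the minimum at the reactant end of the path at M06-2X/def2-TZVP//B3LYP-D3(BJ)/def2-SVP in the gas phase lies 4.0 kcal/mol over the calculated value. The closed ring lies at a reaction energy of 14.1 kcal/mol in electronic energy between the minima at the two ends of the path at M06-2X/def2-TZVP//B3LYP-D3(BJ)/def2-SVP in the gas phase.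

How far have the bonds come at the top? For what comes next, charges are IAO charges and bond orders are Wiberg bond orders in the IAO basis, at B3LYP-D3(BJ)/def2-SVP. The new bond shows a C5-C7 bond order of 0.37 at the transition state, and C5-C7 has made 41% of its change in bond order. Around the ring the calculation finds a C4-C7 bond order of 1.17, a C4-N1 bond order of 1.44 and a C5-N1 bond order of 1.19. As for where the saddle point stands along the path, the blind forecast that the transition state would be central holds: this is a central transition state.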